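What happens in this step, bond by bond, and what margin do I keep on the barrier of a further step like it?

Let us start with the groups around the reacting atoms in `C/[N:8]=[CH:3]/[CH:2]=[CH:9]\[O:1][C:4](=O)c1cc(F)cc(F)c1>>C[N:8](/[CH:3]=[CH:2]\[CH:9]=[O:1])[C:4](=O)c1cc(F)cc(F)c1`. On the left, N8 carries a methyl group and is double-bonded to C3, and O1 carries C4, the carbonyl carbon of a benzoyl group whose aryl ring has two fluorine atoms, both meta to the ring carbon joined to C4. The step drawn here, read from left to right, is a 1,5-shift of an acyl group from oxygen to nitrogen.

The reactant is an imine and an enol ester in one molecule. Its chain runs from N8 through C3, C2 and C9 to O1, with one hydrogen on each of the three chain carbons. C3 is the imine carbon, and C2 and C9 share a carbon-carbon double bond, drawn cis, with C3 and O1 on the same side of it. The methyl group and C2 are drawn trans across the N8-C3 double bond.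

Now follow the acyl carbon. C4 passes from O1 to N8: the O1-C4 bond breaks and the N8-C4 bond forms. Along the chain, N8-C3 drops to a single bond, C3-C2 rises to a double bond, C2-C9 drops to a single bond, and C9-O1 rises to a double bond. The product is an amide at N8, whose three substituents are the methyl group, C4 and C3, and an aldehyde at the other end of the chain, with C9 as its carbonyl carbon. Its C3-C2 double bond is drawn cis, with N8 and C9 on the same side.

A barrier is counted from the reactant at its lowest located minimum; a solvent model enters by single points alone, on the geometries optimised in the gas phase; barriers are told in electronic energy, at B3LYP-D3(BJ)/def2-SVP. This step has a barrier of 11.7 kcal/mol in the gas phase and one of 9.0 kcal/mol in a conductor-like polarizable continuum model of acetonitrile: the change of medium shifts the barrier by -2.7 kcal/mol. Across the 155 steps counted in this class, the same change of medium shifts the barrier by -1.8 kcal/mol in the median, and by -2.9 kcal/mol to -0.5 kcal/mol in eight of ten; this step belongs to those counted and lies within that span. As for a further step of this class, the class's rule gives that step's barrier in the conductor-like model of acetonitrile as the one in the gas phase less 1.8 kcal/mol; the margin on that is 1.3 kcal/mol (so far does the span reach from its median); such a margin leaves the continuum model's own error aside; more than half of the median shift is margin here (1.3 kcal/mol of 1.8 kcal/mol): the direction carries to a further step, the size much less so. Worked through for this step, 11.7 kcal/mol less 1.8 kcal/mol equals 9.9 kcal/mol; the calculation in the conductor-like model of acetonitrile gives 9.0 kcal/mol, and that leaves 0.9 kcal/mol, inside the margin; had nothing been taken off, 2.7 kcal/mol would lie between the two.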